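What happens to this tricyclic amine in this step, and how high is its barrier?

Start with what the drawing shows: `C1[C@@H]2[C@H]3[C@@H:7]([N:1]2[CH3:9])[C@@H:2]13>>C1[C@@H]2[C@@H]([CH:7]=[N+:1]2[CH2-:9])[CH2:2]1`. The nitrogen N1 carries a methyl group, C9, and H9 is one of the three hydrogens of that group. Next to N1 stands C7, a ring carbon bearing one hydrogen, and next to C7 stands C2, a ring carbon that also bears one hydrogen.

By its class are meant the steps of two public data sets, computed anew, that share its pattern of bonds formed, broken and changed in order between the same elements.

Now look at the skeleton of the reactant. It has six ring atoms: N1, C7, C2, a methylene carbon and two methine carbons. Three small rings share these atoms. C7, C2 and one methine carbon make up a three-membered ring, and C7-C2 is a side of it. N1, C7 and both methine carbons make up a four-membered ring. C2, the methylene carbon and both methine carbons make up a second four-membered ring. Besides C9 and C7, the third neighbour of N1 is a methine carbon, so N1 is a tertiary amine nitrogen.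

Then read the changes between the named atoms. The C9-H9 bond breaks and the C2-H9 bond forms, taking H9 from the methyl carbon across to C2. The C7-C2 bond breaks too, and the N1-C7 bond rises to a double bond. At the saddle point the reacting atoms C2, H9, C9, N1 and C7 form a ring of five atoms.

The product `[CH2-:9][N+:1]1=[CH:7][C@H]2[CH2:2]C[C@H]21` has lost the three-membered ring, and its two four-membered rings remain fused along the bond between the methine carbons. N1 bears a formal positive charge, C9 is a methylene carbon with a formal negative charge, C7 keeps one hydrogen, and C2 now holds two.

The geometries come from B3LYP-D3(BJ)/def2-SVP; the barriers, electronic energies in the gas phase, count from the minimum at the reactant end of the path. Between M06-2X/def2-TZVP and ωB97M-V/def2-TZVP this step's barrier moves by -1.7 kcal/mol: from 74.0 kcal/mol to 72.3 kcal/mol. Of its class 48 steps are computed alike: for them that move has a median of +0.3 kcal/mol, and eight of ten lie between -0.4 kcal/mol and +1.1 kcal/mol: this step lies under the lower end of that span. A small median move, +0.3 kcal/mol: what counts on a next step of this class computed alike is the allowance, 0.8 kcal/mol around the barrier at M06-2X/def2-TZVP with the median added: it held in eight of ten or more of these steps. For this step the sum did not come within the allowance: 74.3 kcal/mol, 2.0 kcal/mol from its barrier at ωB97M-V/def2-TZVP; taken as it is, the barrier at M06-2X/def2-TZVP misses that at ωB97M-V/def2-TZVP by 1.7 kcal/mol; this step is itself among the 48 steps counted.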